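The two reactants are `[cH:7]1[cH:4][cH:2]o[cH:8]1`, a five-membered ring whose oxygen is flanked by C2 and C8, and `[O:5]=[CH:1]c1ccc(F)cc1`, in which the aldehyde carbon C1 carries the fluorophenyl ring and the double bond to O5. In the product `Fc1ccc([C@H:1]2[O:5][C@@H:8]3[CH:7]=[CH:4][C@H:2]2O3)cc1` two new bonds appear: C2-C1 forms and C8-O5 forms. In the same step C2-C4 drops to a single bond, C7-C8 drops to a single bond, C1-O5 drops to a single bond, and C4-C7 rises to a double bond. C8 ends up bonded to two oxygen atoms, and the product is bicyclic. The reacting atoms form a ring of six atoms at the transition state, and the shape is exo.

From the structures one would expect a demanding step. The forecaster reasoned that the five-membered ring would give up its cyclic delocalisation, a cost that an open-chain diene would not pay. It reasoned further that a carbon-oxygen double bond should be a poor partner without an acid to activate it. The forecaster thought that the fluorine would make the aldehyde only slightly more receptive. The forecaster judged that the two new bonds would roughly repay what is lost, so the reaction energy was expected to be small and positive. The barrier was expected to lie above those of ordinary all-carbon cycloadditions of this ring.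

A convention comes before any value: energies are given in electronic energy at ωB97M-V/def2-TZVP//B3LYP-D3(BJ)/def2-SVP in the gas phase, unless something else is named, and a barrier is counted from the separated molecules. For the saddle point the calculation finds a 26.7 kcal/mol barrier in electronic energy above the separated molecules at ωB97M-V/def2-TZVP//B3LYP-D3(BJ)/def2-SVP in the gas phase. The blind forecast of 33.0 kcal/mol for the barrier in electronic energy above the separated molecules at ωB97M-V/def2-TZVP//B3LYP-D3(BJ)/def2-SVP in the gas phase lies 6.3 kcal/mol over the calculated value. Across the whole step the computed result is a reaction energy of 5.5 kcal/mol in electronic energy between the separate, relaxed molecules of the two sides at ωB97M-V/def2-TZVP//B3LYP-D3(BJ)/def2-SVP in the gas phase. On this second quantity, the blind forecast of 5.0 kcal/mol for the reaction energy in electronic energy between the separate, relaxed molecules of the two sides at ωB97M-V/def2-TZVP//B3LYP-D3(BJ)/def2-SVP in the gas phase lies 0.5 kcal/mol under the calculated value and counts as a hit.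

The same saddle point can be counted from another starting point. The two partners form a complex, and from it the climb is a 30.4 kcal/mol barrier in electronic energy above the complex of the two partners at ωB97M-V/def2-TZVP//B3LYP-D3(BJ)/def2-SVP in the gas phase.

The level of theory is the next variable. On the geometries optimised at B3LYP-D3(BJ)/def2-SVP, the saddle point's and those of the minima on both sides, the barrier in electronic energy above the separated molecules in the gas phase comes to 26.5 kcal/mol at B3LYP-D3(BJ)/def2-SVP, 29.6 kcal/mol at B3LYP-D3(BJ)/def2-TZVP, 22.2 kcal/mol at PBE0-D3(BJ)/def2-SVP, 29.8 kcal/mol at ωB97X-D/def2-TZVP and 26.7 kcal/mol at ωB97M-V/def2-TZVP. Against the geometry's own level the shifts can be stated singly: set against B3LYP-D3(BJ)/def2-SVP, B3LYP-D3(BJ)/def2-TZVP//B3LYP-D3(BJ)/def2-SVP raises the barrier, counted from the separated molecules, by 3.1 kcal/mol, both in electronic energy in the gas phase. With the other functional in the same basis, set against B3LYP-D3(BJ)/def2-SVP, PBE0-D3(BJ)/def2-SVP//B3LYP-D3(BJ)/def2-SVP lowers the barrier, counted from the separated molecules, by 4.4 kcal/mol, both in electronic energy in the gas phase. Further, set against B3LYP-D3(BJ)/def2-SVP, ωB97X-D/def2-TZVP//B3LYP-D3(BJ)/def2-SVP raises the barrier, counted from the separated molecules, by 3.3 kcal/mol, both in electronic energy in the gas phase.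

The medium comes last. Going from the gas phase to the SMD (solvation model based on density) continuum model of toluene at B3LYP-D3(BJ)/def2-SVP, in electronic energy, moves the barrier, counted from the separated molecules, by 0.0 kcal/mol, which counts as about the same. For the polar medium, going from the gas phase to the SMD (solvation model based on density) continuum model of acetonitrile at B3LYP-D3(BJ)/def2-SVP, in electronic energy, moves the barrier, counted from the separated molecules, by 0.6 kcal/mol, which counts as about the same.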